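The forecaster could see structures and little else: the two sides of the reaction, the bonds that change, the level and the medium, but no energy, no length and no charge from the calculation. The step as drawn is `Fc1c(F)c(F)c([S@:7](=[O:3])[S:5][CH:1]2CCCC2)c(F)c1F>>Fc1c(F)c(F)c([S:7][OH:3])c(F)c1F.C1CC[C:1](=[S:5])C1`. As drawn, from left to right, this step is a syn elimination of a thiosulfinate over five centres, giving a thiocarbonyl compound and a sulfenic acid.

Reading the left side, a pentafluorophenyl ring carries S7, S7 carries O3 and is joined to S5, and S5 is joined to C1 of a cyclopentane ring. C1 carries H1. On the right side, the former H1 stands on O3, S7 has lost its link to S5, and C1 and S5 belong to a thiocarbonyl compound. So H1-O3 forms, H1-C1 breaks and S5-S7 breaks, while C1-S5 rises to a double bond and S7-O3 drops to a single bond. In the transition state O3, S7, S5, C1 and H1 form a ring of five atoms.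

The forecaster reasoned that S5-S7 would be easy to break since that bond was weak and the electron-withdrawing ring should make S7 a good leaving partner. It reasoned that the same ring would make O3 a poorer proton acceptor. It expected a weak pull from the products, since a carbon-sulfur double bond should be a weaker pi bond than that of an alkene. It thought the cyclopentane ring would make the syn arrangement cheap to reach. The forecaster assumed a free-energy penalty for the ordered cyclic arrangement. The forecaster judged these effects against each other and reasoned its way to one figure for the barrier. It pictured H1 in mid-transfer between C1 and O3. It expected H1-C1 to be stretched beyond its normal length and H1-O3 to be already substantially formed. It concluded that the transition state should lie near the middle of the path.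

Now the height of the climb. Unless something else is named, an energy here is a free energy (low modes after Grimme, 1 atm) at ωB97M-V/def2-TZVP on geometries from B3LYP-D3(BJ)/def2-SVP in the gas phase and a barrier is counted from the reactant at its lowest located minimum. The calculation gives a barrier of 23.4 kcal/mol at ωB97M-V/def2-TZVP//B3LYP-D3(BJ)/def2-SVP in the gas phase, in free energy (low modes after Grimme, 1 atm), above the reactant at its lowest located minimum. The blind forecast of 27.0 kcal/mol for the barrier in free energy (low modes after Grimme, 1 atm) above the reactant at its lowest located minimum at ωB97M-V/def2-TZVP//B3LYP-D3(BJ)/def2-SVP in the gas phase turned out 3.6 kcal/mol too high. For the overall step there is a -6.8 kcal/mol reaction energy at ωB97M-V/def2-TZVP//B3LYP-D3(BJ)/def2-SVP in the gas phase, in free energy (low modes after Grimme, 1 atm), between the separate, relaxed molecules of the two sides.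

Next comes the top of the climb itself. The path runs in one stage, through a saddle point with a single imaginary frequency of 1137i cm-1. Of the stretching of the three forming and breaking bonds in the imaginary mode, H1-O3 makes up 50%; of the stretching of the three forming and breaking bonds in the imaginary mode, H1-C1 makes up 50%; of the stretching of the three forming and breaking bonds in the imaginary mode, S5-S7 makes up 0%.

The bond that breaks at carbon starts with H1-C1 measuring 1.10 Å at the reactant end of the path and has H1-C1 measuring 1.33 Å at the transition state. The forecast of 1.38 Å for H1-C1 turned out 0.05 Å too long, which counts as a hit. The optimised structure has H1-O3 measuring 1.27 Å, and the path ends with H1-O3 measuring 0.99 Å at the product end of the path. The blind forecast of 1.22 Å for H1-O3 at the transition state turned out 0.05 Å too short, which counts as a hit. The sulfur-sulfur link goes from S5-S7 measuring 2.24 Å at the reactant end of the path to S5-S7 measuring 2.62 Å at the transition state. The torsion around the ring comes to an angle H1-C1-S5-S7 of -4° at the transition state.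

Lengths tell one part of the story, and bond orders tell another. By bond order is meant the Wiberg bond order in the IAO basis, by charge the IAO charge, at B3LYP-D3(BJ)/def2-SVP. The forming and breaking bonds stand at a bond order of 0.42 for H1-O3 at the transition state, a bond order of 0.46 for H1-C1 and a bond order of 0.37 for S5-S7. The bond order of S5-S7 at the transition state, 0.37, is smaller than that of H1-C1, 0.46. The two remaining bonds in the ring show a bond order of 1.35 for C1-S5 at the transition state and a bond order of 1.12 for S7-O3. The migrating atom begins as H1 with a charge of 0.15 e at the reactant end of the path and appears at the saddle point as H1 with a charge of 0.24 e at the transition state. The sulfur on the aryl ring pairs S7 with a charge of 0.99 e at the reactant end of the path with S7 with a charge of 0.73 e at the transition state.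

How far has each bond come? H1-O3 has covered 52% of the way to its product bond order, H1-C1 has covered 49% of the way to its product bond order, and S5-S7 has covered 50% of the way to its product bond order. The three forming and breaking bonds have made 50% of their change in bond order on average, with a synchronicity of 0.98 at the transition state. As for the place of the saddle point on the path, the blind forecast that the transition state would be central holds: the saddle point is central.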